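`C1CC1[C@@H]1C[C@H:8]2[CH:3]=[CH:1][C@@H:2]1[N:9]=[N:4]2>>C1CC1[C@@H]1C[CH:8]=[CH:3][CH:1]=[CH:2]1.[N:4]#[N:9]`

`CNC(=O)[C@H]1C[C@@H:8]2[CH:3]=[CH:1][C@H:2]1[N:9]=[N:4]2>>CNC(=O)[C@H]1C[CH:8]=[CH:3][CH:1]=[CH:2]1.[N:4]#[N:9]`

One class holds both reactions shown: taken from left to right as drawn, either one is a retro-Diels-Alder loss of dinitrogen from the bridged adduct of an azine and an alkene or allene.

A single group separates the two structures: the cyclopropyl member carries a cyclopropyl ring at the position where the methylcarbamoyl member carries a methylcarbamoyl group, attached through its carbonyl carbon. On the left-hand side of each reaction stands one bridged bicyclic molecule with bridgeheads C2 and C8. Three two-atom bridges join these bridgeheads: the nitrogen atoms N9 and N4, the alkene carbons C1 and C3, and a saturated bridge of one methylene and the ring carbon that bears the group. On the right-hand side stand two molecules, a substituted cyclohexadiene and dinitrogen. The two bonds to nitrogen, C8-N4 and N9-C2, are gone. C8-C3 rises to a double bond, C2-C1 rises to a double bond, C1-C3 drops to a single bond, and N4-N9 rises to a triple bond. These changes are the same in the two members. On each side of each reaction, the group stands on the saturated ring carbon bonded to C2, one atom further off from C2, and the methylene lies between that ring carbon and C8.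

The structures of reactants and products were optimised once, in the gas phase, and both media use them; reaction energies are ranked with their signs, the more negative being the lower, and not ranked at 1.0 kcal/mol or less apart; only the medium changes; the reaction energies stay electronic and at B3LYP-D3(BJ)/def2-SVP; a reaction energy is, for both members, the difference between the separate, relaxed molecules of the two sides, left-hand side subtracted from right-hand side.

In the gas phase, -34.4 kcal/mol is computed as the reaction energy of the cyclopropyl member, -34.9 kcal/mol as that of the methylcarbamoyl member; neither is named as the lower, since 0.5 kcal/mol is too close to call.

The cyclopropyl member's reaction energy in a conductor-like polarizable continuum model of acetonitrile amounts to -31.2 kcal/mol, the methylcarbamoyl member's to -32.9 kcal/mol: a difference of 1.7 kcal/mol, and the methylcarbamoyl member lies lower.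

The difference, the methylcarbamoyl member's reaction energy less the cyclopropyl member's, is what a formal exchange would cost or give: the methylcarbamoyl member's reaction forwards together with the cyclopropyl member's backwards.

Putting the conductor-like model of acetonitrile in place of the gas phase shifts the cyclopropyl member's reaction energy by +3.2 kcal/mol and the methylcarbamoyl member's by +2.0 kcal/mol; with its sign, the difference is -0.5 kcal/mol before and -1.7 kcal/mol after the change, 1.2 kcal/mol apart.

For 416 counted pairs from 385 reactions of the class, the median sizes are 2.4 kcal/mol for the shift of a reaction energy and 0.3 kcal/mol for the change of a difference; in eight pairs out of ten the change stays at 0.7 kcal/mol or less; a lower member can be named in the gas phase in 191 pairs: in the conductor-like model of acetonitrile the same member is lower in 157, the other in none, and the call is too close in 34; this pair is one of the pairs counted for the class.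

Given a further pair from this class, the difference in the conductor-like model of acetonitrile can be put equal to the one in the gas phase, a rule that is off by 0.7 kcal/mol or less eight times out of ten; of the 191 ranked pairs the ranking survives in 157; single reaction energies are shifted at least twice as much, 2.4 kcal/mol against 0.3 kcal/mol in the median; whether the continuum model is right in itself, these counts do not say.

Held against that rule, this pair's difference changes by 1.2 kcal/mol, outside the rule's 0.7 kcal/mol; no ranking can be given in the gas phase; in the conductor-like model of acetonitrile the methylcarbamoyl member is the lower.

How often such an estimate holds was counted on some computed cases of the class; for further cases it may hold less often.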